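`C/[N:5]=[C:1](\C)[O:9][c:6]1cccc(-c2ccoc2)c1`

C6-N5 has to be made and C6-O9 has to be broken in the reaction `C/[N:5]=[C:1](\C)[O:9][c:6]1cccc(-c2ccoc2)c1>>C[N:5]([C:1](C)=[O:9])[c:6]1cccc(-c2ccoc2)c1`. The step drawn here, read from left to right, is a Chapman rearrangement.

What is the starting molecule? It is an imidate. C1 carries a methyl group, a double bond to N5 and a single bond to O9. N5 carries a methyl group and is otherwise bonded to C1 alone. O9 links C1 to C6, a carbon of a benzene ring. No atom enters or leaves in this step: the two drawn structures are neutral isomers.

What else does the benzene ring bear? Meta to C6 stands a furan ring, joined through a furan carbon that has no bond to the furan oxygen. The other four positions of the benzene ring carry hydrogen. The furan ring and the meta carbon hold no reacting atom; the reacting atoms are C1, N5, O9 and C6.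

Which group changes its place? The aryl group passes from O9 to N5, attached through C6 at both ends: C6-O9 breaks and C6-N5 forms.

What happens between C1 and its two neighbours O9 and N5? O9-C1 rises to a double bond and C1-N5 drops to a single bond. Both atoms stay attached to C1.

What is new in the product? `C[C:1](=[O:9])[N:5](C)[c:6]1cccc(-c2ccoc2)c1` is a tertiary amide: N5 now bears the methyl group, the aryl ring and C1, and O9 is a carbonyl oxygen bonded to C1 alone.

Both barriers are electronic energies in the gas phase, counted from the reactant at its lowest located minimum, on geometries from B3LYP-D3(BJ)/def2-SVP. This step's barrier is 40.6 kcal/mol at B3LYP/def2-SVP and 40.7 kcal/mol at B3LYP-D3(BJ)/def2-SVP: it moves by +0.1 kcal/mol. Among the 117 steps of its class computed alike the median move is -0.3 kcal/mol; between -1.6 kcal/mol and +0.2 kcal/mol lie eight of ten: this step lies inside that span. The class's median move, -0.3 kcal/mol, is small: what counts on a next step of this class computed alike is the allowance: the barrier at B3LYP/def2-SVP with the median added came within 1.3 kcal/mol of the barrier at B3LYP-D3(BJ)/def2-SVP in eight of ten or more of these steps. This step's own sum, 40.3 kcal/mol, misses its barrier at B3LYP-D3(BJ)/def2-SVP by 0.4 kcal/mol: within the allowance; taken as it is, the barrier at B3LYP/def2-SVP misses that at B3LYP-D3(BJ)/def2-SVP by 0.1 kcal/mol; this step is itself among the 117 steps counted.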